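`[N-:8]=[N+:3]=[O:1].COC(OC)[CH:9]=[C:4](C)C>>COC(OC)[C@H:9]1[O:1][N:3]=[N:8][C:4]1(C)C`

`[N-:8]=[N+:3]=[O:1].C[C:4](C)=[CH:9]C1CCCC1>>C[C:4]1(C)[N:8]=[N:3][O:1][C@@H:9]1C1CCCC1`

As drawn, from left to right, either reaction is a 1,3-dipolar cycloaddition of nitrous oxide to an alkene.

The single change between the two structures is the group on C9: a dimethoxymethyl group in the dimethoxymethyl member, a cyclopentyl group in the cyclopentyl member. That group is attached directly to a reacting atom, one that acquires a new bond in the reaction. In the dimethoxymethyl member it is a carbon bearing one hydrogen and two methoxy groups; in the cyclopentyl member it is a saturated ring of five carbons, joined to C9 through one ring carbon. Everything else is shared. The partner of each alkene is the same molecule of nitrous oxide, a chain of three atoms, N8, N3 and O1, with a formal negative charge on N8 and a formal positive charge on N3. Each alkene has the double bond C9-C4; C4 carries two methyl groups, and C9 carries one hydrogen and the varied group. In both reactions the new bonds O1-C9 and N8-C4 form, C9-C4 drops to a single bond, and O1-N3 drops to a single bond; N8-N3 is drawn double on both sides. No bond breaks outright. Each product is a neutral five-membered ring running O1, N3, N8, C4, C9, with the two methyl groups on C4 and the varied group on C9, a stereocentre drawn in one configuration.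

A barrier means, for both members, the height above the separated molecules; both kinds of energy are asked on one set of geometries, optimised at B3LYP-D3(BJ)/def2-SVP, with the harmonic frequencies from there; every barrier below is computed at B3LYP-D3(BJ)/def2-SVP in the gas phase; a gap is called only where it is larger than 1.0 kcal/mol; 298.15 K and 1 atm, ideal gas, are the conditions of the free energies; at the saddle point the two molecules move as one: of two molecules' translation and rotation only one molecule's is left, and the free energy counts that loss where the electronic energy does not. In electronic energy the calculation gives 23.2 kcal/mol for the dimethoxymethyl member and 22.6 kcal/mol for the cyclopentyl member; the gap, 0.6 kcal/mol, is too close to call. In free energy one finds a barrier of 36.7 kcal/mol for the dimethoxymethyl member and of 35.5 kcal/mol for the cyclopentyl member, a gap of 1.2 kcal/mol with the cyclopentyl member as the lower. From electronic energy to free energy the dimethoxymethyl member's barrier moves by +13.5 kcal/mol and the cyclopentyl member's by +12.9 kcal/mol; taken as the cyclopentyl member's barrier less the dimethoxymethyl member's, the gap is -0.6 kcal/mol in electronic energy and -1.2 kcal/mol in free energy, a move of 0.6 kcal/mol. Across 107 counted pairs of 124 reactions in this class, 12.0 kcal/mol is the median size of a barrier's move and 0.3 kcal/mol that of a gap's; eight of ten gaps move by 0.7 kcal/mol or less; the order that is called in electronic energy, in 56 pairs, stands in free energy in 50, is turned round in none and is too close to call in 6; this pair is one of those counted. For a further pair of this class, carry the gap over from electronic energy to free energy unchanged and allow 0.7 kcal/mol, which covers eight cases of ten; a single barrier is another matter: its median move, 12.0 kcal/mol, is at least twice the gap's, 0.3 kcal/mol; none of these numbers says how accurate the harmonic treatment is. With 0.6 kcal/mol, the move of this pair's gap lies within the 0.7 kcal/mol that eight of ten keep; and an order that cannot be called in electronic energy is called in free energy: the lower barrier is the cyclopentyl member's.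

How often such an estimate holds was counted on some computed cases of the class; for further cases it may hold less often.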